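Three nitrogen atoms form the reacting chain of `C/[N:9]=[N+:1](\C)[N-:3]C(=O)CC#N`. N9 at one end carries a methyl group and is drawn doubly bonded to N1, the central atom, which carries a second methyl group and the formal positive charge. N3 at the other end holds the formal negative charge and bears an acyl group, a carbonyl joined through a methylene carbon to a cyano group. In `C[C:7]#[CH:4]`, the two alkyne carbons differ: C7 carries a methyl group and C4 a hydrogen atom. The step as a whole is `C/[N:9]=[N+:1](\C)[N-:3]C(=O)CC#N.C[C:7]#[CH:4]>>C[N:9]1[N:1](C)[N:3](C(=O)CC#N)[C:7](C)=[CH:4]1`. The step drawn here, read from left to right, is a 1,3-dipolar cycloaddition of an azimine to an alkyne.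

On the right, N9 is bonded to C4 and N3 to C7, with the methyl group of C7 now beside the acylated N3 and the hydrogen of C4 beside the methylated N9. The drawn product `C[C:7]1=[CH:4][N:9](C)[N:1](C)[N:3]1C(=O)CC#N` holds a ring of five atoms. N9-C4 and N3-C7 are both new bonds; N9-N1 drops to a single bond, and C4-C7, drawn triple on the left, drops to a double bond.

The drawings leave open how high the climb is, where the transition state stands on the path, and how the two new bonds share the stretch in which they change. These are matters for the calculation, and two conventions apply to it. In what comes, unless something else is named, an energy here is an electronic energy at B3LYP-D3(BJ)/def2-SVP in the gas phase, and a barrier is counted from the complex of the two partners. Likewise, the charges are IAO charges and the bond orders are of Wiberg's kind, in the IAO basis.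

Where does the transition state lie? The transition state lies at 40% of the stretch of the path in which the bonds change, and judged by how far the bond changes have come, the transition state is early. The climb to that point is computed as a 13.6 kcal/mol barrier in electronic energy above the complex of the two partners at B3LYP-D3(BJ)/def2-SVP in the gas phase. Beside it stands an 18.0 kcal/mol barrier in electronic energy above the complex of the two partners at ωB97M-V/def2-TZVP//B3LYP-D3(BJ)/def2-SVP in the gas phase.

Next the atom pairs N9 with C4 and N3 with C7 come into view. At 51% of the stretch of the path in which the bonds change the electronic energy at B3LYP-D3(BJ)/def2-SVP in the gas phase is 11.6 kcal/mol above the complex of the two partners, with N9-C4 at 1.91 Å (bond order 0.57), N3-C7 at 2.14 Å (0.39). Where along the path is each of N9-C4 and N3-C7 half changed? N9-C4 is half changed at 50% of the stretch of the path in which the bonds change, and N3-C7 is half changed at 60% of that stretch. How many stages does the path hold? The path has a single stage.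

N9-C4 and N3-C7 are the bonds to read once more. At 96% of the stretch of the path in which the bonds change the electronic energy at B3LYP-D3(BJ)/def2-SVP in the gas phase is 32.4 kcal/mol below the complex of the two partners, with N9-C4 at 1.45 Å (bond order 1.06), N3-C7 at 1.60 Å (0.87). At 96% of that stretch the path is not yet at its end: the energy there lies 16.8 kcal/mol above the minimum at the product end of the path. In the calculation the whole step carries a -49.2 kcal/mol reaction energy in electronic energy between the minima at the two ends of the path at B3LYP-D3(BJ)/def2-SVP in the gas phase.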